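`FC(F)(F)c1cccc([C:4]#[N+:7][O-:1])c1.CC(=O)[C:3]#[CH:9]`

Five atoms make up the ring in which the bonds change, O1, N7 and C4 on one partner and C3 and C9 on the other, and the whole job is written here: `FC(F)(F)c1cccc([C:4]#[N+:7][O-:1])c1.CC(=O)[C:3]#[CH:9]>>CC(=O)[c:3]1[o:1][n:7][c:4](-c2cccc(C(F)(F)F)c2)[cH:9]1`. As drawn, from left to right, this step is a 1,3-dipolar cycloaddition of a nitrile oxide to an alkyne.

Start with the first partner, `[O-:1][N+:7]#[C:4]c1cccc(C(F)(F)F)c1`. Along its reactive end, C4 is triple-bonded to N7, N7 carries a positive charge and O1 carries a negative one. C4 also holds the benzene ring, and that ring has a trifluoromethyl group on it, meta to C4. The second partner, `[CH:9]#[C:3]C(C)=O`, is a small molecule with a triple bond between C3 and C9. C9 carries a hydrogen, and C3 carries the acetyl group. Now read the other side, `CC(=O)[c:3]1[cH:9][c:4](-c2cccc(C(F)(F)F)c2)[n:7][o:1]1`. O1 and N7 are still joined, N7 is still joined to C4, and C3 is still joined to C9. Two bonds form to close the ring: C4-C9 forms and O1-C3 forms. As drawn, then, the aryl group ends up on C4, the acetyl group on C3, and the hydrogen stays on C9, which lies between them.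

A chemist planning this wants to know how high the barrier is and how the two new bonds share the work. Some bookkeeping comes first. Unless something else is named, barriers are counted from the complex of the two partners and given in electronic energy, in the gas phase, at B3LYP-D3(BJ)/def2-SVP. The bond orders are of Wiberg's kind, in the IAO basis and the charges are IAO charges.

The atoms to keep in view are the two pairs that must meet, C4 with C9 and O1 with C3. Where on the path does the transition state lie? 22% of the stretch of the path in which the bonds change lies before the transition state. How high is it? The calculation gives a 16.6 kcal/mol barrier in electronic energy above the complex of the two partners at B3LYP-D3(BJ)/def2-SVP in the gas phase. Right beside it stands an 18.4 kcal/mol barrier in electronic energy above the complex of the two partners at ωB97M-V/def2-TZVP//B3LYP-D3(BJ)/def2-SVP in the gas phase. Is that transition state early or late? Early or late is judged here by the bond orders: on average the two forming bonds have come 18% of their way at the transition state (early under 40%, late over 60%), which makes it early; the place on the way, in per cent of the stretch, is a second measure.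

For the atoms themselves, stay with C4-C9 and O1-C3: 26% into the stretch of the path in which the bonds change, the electronic energy at B3LYP-D3(BJ)/def2-SVP in the gas phase stands at 16.4 kcal/mol above the complex of the two partners; C4-C9 is 2.12 Å long (bond order 0.34), O1-C3 is 2.42 Å long (0.19).

Do the two new bonds change together or one after the other? Along the path O1-C3 lags behind C4-C9. C4-C9 is half changed at 40% of the stretch of the path in which the bonds change, and O1-C3 is half changed at 61% of that stretch.

Now take the same two bonds, C4-C9 and O1-C3, once more: 100% into the stretch of the path in which the bonds change, the electronic energy at B3LYP-D3(BJ)/def2-SVP in the gas phase stands at 59.4 kcal/mol below the complex of the two partners; C4-C9 is 1.47 Å long (bond order 1.19), O1-C3 is 1.44 Å long (1.06). The path goes on beyond the point at 100% of that stretch: the energy there is still 17.0 kcal/mol above the minimum at the product end of the path. For the step as drawn, the calculation finds a reaction energy of -76.4 kcal/mol in electronic energy between the minima at the two ends of the path at B3LYP-D3(BJ)/def2-SVP in the gas phase.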